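You want the bonds to make and to break, named by their atom labels, and you read them off the reaction as drawn: `[N-:1]=[N+:4]=[O:9].O=C(Oc1ccccc1)[CH:8]=[CH2:5]>>O=C(Oc1ccccc1)[C@H:8]1[N:1]=[N:4][O:9][CH2:5]1`. The step drawn here, read from left to right, is a 1,3-dipolar cycloaddition of nitrous oxide to an alkene. Which bonds are new? O9-C5 forms, and N1-C8 forms. Which bonds lose order in the drawing? O9-N4 drops to a single bond, and C5-C8 drops to a single bond. What are the two molecules? On the left you have nitrous oxide, a chain of three atoms: N1 at one end with a formal negative charge, N4 in the middle with a formal positive charge, and O9 at the other end. Its partner is phenyl acrylate, with C5 and C8 as the alkene carbons. What sits at those carbons? C5 is a methylene end, and C8 carries one hydrogen and the ester group, whose phenyl ring hangs on the ester's single-bonded oxygen. The product is a neutral ring of five atoms, with a double bond between the two nitrogens, and C8 is its stereocentre. At the saddle point the carbonyl group on C8 is s-cis: its oxygen stands on the same side of its bond to C8 as the double bond C5-C8. The structures are the gas-phase ones throughout, and a solvent model is laid on them in single-point calculations; one level serves throughout, B3LYP-D3(BJ)/def2-SVP, and the energies are electronic; as its zero a barrier has the separated molecules. From a conductor-like polarizable continuum model of acetonitrile to the SMD (solvation model based on density) continuum model of acetonitrile this step's barrier goes from 23.2 kcal/mol to 21.5 kcal/mol; that makes a shift of -1.7 kcal/mol. Looking at all 284 counted steps of this class, the median of the shifts is -1.5 kcal/mol, and -1.9 kcal/mol to -1.2 kcal/mol is the span of eight in ten; this step is one of the counted; it lies within that span. As for a further step of this class, to get the barrier in the SMD model of acetonitrile, take 1.5 kcal/mol off the one in the conductor-like model of acetonitrile, plus or minus 0.4 kcal/mol (so far does the span reach from its median); no error of a continuum model is in that margin, only the spread of the shift. Worked through for this step, 23.2 kcal/mol less 1.5 kcal/mol equals 21.7 kcal/mol; the calculation in the SMD model of acetonitrile gives 21.5 kcal/mol; the gap, 0.2 kcal/mol, lies inside the margin; without the 1.5 kcal/mol of the rule the gap is 1.7 kcal/mol.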